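`CC(C)/[CH:6]=[S+:1]/[O-:8].c1coc([CH:5]=[CH2:2])n1`

The bonds to make are C6-C2 and O8-C5, and you find them in this reaction: `CC(C)/[CH:6]=[S+:1]/[O-:8].c1coc([CH:5]=[CH2:2])n1>>CC(C)[C@@H:6]1[S:1][O:8][C@H:5](c2ncco2)[CH2:2]1`. As drawn, from left to right, this step is a 1,3-dipolar cycloaddition of a sulfine (a thiocarbonyl oxide) to an alkene. Start with the sulfine, `CC(C)/[CH:6]=[S+:1]/[O-:8]`. C6 carries one hydrogen and an isopropyl group and is double-bonded to S1. S1 bears a formal plus charge and holds O8, which bears a formal minus charge. You can read C6, S1 and O8 as a row of three atoms, and the two ends of that row are the atoms that take up new bonds. And the alkene, `c1coc([CH:5]=[CH2:2])n1`? Its C5 carries one hydrogen and the oxazole ring, joined through the ring carbon that lies between the ring nitrogen and the ring oxygen. C2 is the methylene end of the double bond. Which end of the alkene goes to which end of the sulfine? As drawn, C2 goes to C6 and C5 goes to O8, so carbon meets carbon at one end and carbon meets oxygen at the other. What has to be broken? No bond is drawn as lost outright: C6-S1 drops to a single bond, and C2-C5 drops to a single bond. What is new in the product, `CC(C)[C@H:6]1[CH2:2][C@@H:5](c2ncco2)[O:8][S:1]1`? It has a neutral five-membered ring of S1, O8, C5, C2 and C6, with the formal charges gone. C6 bears the isopropyl group, C5 bears the oxazole ring and O8, and C2 is a methylene group between them. C6 and C5 are stereocentres, each drawn with a defined configuration. Geometries from B3LYP-D3(BJ)/def2-SVP; on them electronic energies in the gas phase, barriers from the separated molecules. The barrier of this step: 12.5 kcal/mol at B3LYP/def2-SVP; 2.1 kcal/mol at B3LYP-D3(BJ)/def2-SVP; the move, -10.4 kcal/mol. In its class, 423 steps computed alike, the same change comes to -10.3 kcal/mol in the median and to between -12.4 kcal/mol and -8.1 kcal/mol in eight of ten: this step lies inside that span. Add the class's median to a barrier at B3LYP/def2-SVP: in eight of ten or more of these steps the sum lay within 2.2 kcal/mol of the barrier at B3LYP-D3(BJ)/def2-SVP; on a next step of the class allow for as much. Tried on this step: 2.2 kcal/mol expected, 2.1 kcal/mol found at B3LYP-D3(BJ)/def2-SVP: off by 0.1 kcal/mol, inside the allowance. The def2-SVP basis is too small for the bonds of oxidised sulfur. B3LYP-D3(BJ)/def2-SVP puts this step's barrier too low: on the same geometries ωB97M-V/def2-TZVP gives 14.2 kcal/mol.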